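The first partner, `O=C1[CH:1]=[C:7](Cl)CCC1`, is a six-membered ring that holds a ketone carbonyl and one carbon-carbon double bond, C1-C7. C1 carries a hydrogen and sits next to the carbonyl carbon. C7 carries the chlorine and continues into the chain of methylene groups. The second partner, `C[C:4](=[O:6])[O:3][OH:8]`, is a peracid: a methyl group on C4, the carbonyl oxygen O6, then O3, then the terminal oxygen O8 with its hydrogen H8.

Which bonds must change? The labelled reaction is `O=C1CCC[C:7](Cl)=[CH:1]1.C[C:4](=[O:6])[O:3][OH:8]>>O=C1CCC[C@:7]2(Cl)[C@H:1]1[O:8]2.C[C:4]([OH:6])=[O:3]`. O8 ends up bridging the two ring carbons, so C1-O8 forms and C7-O8 forms, and C1-C7 drops to a single bond. The peroxide link O8-O3 breaks. H8 changes its oxygen: O8-H8 breaks and H8-O6 forms, while C4-O6 drops to a single bond and C4-O3 rises to a double bond, which leaves `CC(=O)O` beside the epoxide `O=C1CCC[C@@]2(Cl)O[C@@H]12`.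

What would one expect from the drawing alone? The forecaster reasoned that a peracid seeks electrons and that this double bond should offer few of them, since the ring carbonyl and the chlorine were both thought to pull density away. It reasoned that the barrier should therefore stand above that of a plain alkene. The forecaster pictured the transition state as central. Among the breaking bonds, the forecaster expected O8-O3 to stretch while H8 stayed on O8, and it reasoned that H8 would cross to O6 only once the carboxylate oxygen had become basic. It concluded that the path would run in two stages, with oxygen transfer in one and the hydrogen's migration in the other.

Two conventions are needed for what comes next. On energies, unless something else is named, an energy here is an electronic energy at B3LYP-D3(BJ)/def2-SVP in the gas phase, and a barrier is counted from the complex of the two partners. On the electronic bookkeeping, the bond orders are of Wiberg's kind, in the IAO basis and the charges are IAO charges.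

Where do the atoms stand near the reactant end? The things to look at are the two distances from O8 to the ring carbons, the peroxide link, and the position of H8 between its two oxygens: 3% into the stretch of the path in which the bonds change, the electronic energy at B3LYP-D3(BJ)/def2-SVP in the gas phase stands at 11.3 kcal/mol above the complex of the two partners; C1-O8 is 2.35 Å long (bond order 0.05), C7-O8 is 2.51 Å long (0.04), H8-O6 is 1.66 Å long (0.12), O8-H8 is 1.00 Å long (0.73), O8-O3 is 1.49 Å long (0.91).

Where is the top of the path? In the calculation, the transition state lies at 44% of the stretch of the path in which the bonds change. The climb to it comes out as a barrier in electronic energy above the complex of the two partners at B3LYP-D3(BJ)/def2-SVP in the gas phase that comes to 25.8 kcal/mol. On the same geometries, the second method yields a barrier in electronic energy above the complex of the two partners at ωB97M-V/def2-TZVP//B3LYP-D3(BJ)/def2-SVP in the gas phase that comes to 34.5 kcal/mol. As to the height, the blind forecast of 22.0 kcal/mol for the barrier in electronic energy above the complex of the two partners at B3LYP-D3(BJ)/def2-SVP in the gas phase was 3.8 kcal/mol too low. The blind forecast that the transition state would be central does not hold: judged by how far the bond changes have come, the transition state is early.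

What does the molecule look like just past the top? The same five bonds are worth reading again, with an eye on the two contacts of O8 to the ring and on H8: 51% into the stretch of the path in which the bonds change, the electronic energy at B3LYP-D3(BJ)/def2-SVP in the gas phase stands at 25.1 kcal/mol above the complex of the two partners; C1-O8 is 1.81 Å long (bond order 0.52), C7-O8 is 2.11 Å long (0.30), H8-O6 is 1.47 Å long (0.24), O8-H8 is 1.06 Å long (0.62), O8-O3 is 1.98 Å long (0.34).

In what sequence do the bonds change? For the two carbon-oxygen contacts, along the path C1-O8 changes before C7-O8. For the hydrogen, along the path H8-O6 and O8-H8 change together. On the two breaking bonds: the blind forecast that O8-O3 would change before O8-H8 along the path holds: along the path O8-H8 lags behind O8-O3.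

Does that sequence split the path into separate parts? Concerning its shape, the forecast that the path would run in two stages does not hold: along the path the bonds change in one stage.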